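The drawing `CC(C)C/[CH:6]=[CH:8]/[CH2:2][O:4][C:9](C(Cl)(Cl)Cl)=[NH:5]>>CC(C)C[C@H:6]([CH:8]=[CH2:2])[NH:5][C:9](C(Cl)(Cl)Cl)=[O:4]` puts a trichloromethyl group on C9, the imidate carbon of the reactant, and an isobutyl group on the alkene carbon C6. The step drawn here, read from left to right, is a [3,3]-sigmatropic rearrangement of an allylic imidate to an amide (the Overman type). In the reactant, C9 holds N5 by a double bond and O4 by a single bond, N5 carries one hydrogen, and O4 links C9 to the methylene carbon C2. C2 is joined to C8, and C8 is joined to C6 by a double bond drawn trans. The new bond N5-C6 forms and O4-C2 breaks. C9-O4 rises to a double bond, and N5-C9 drops to a single bond. C2-C8 rises to a double bond, and C8-C6 drops to a single bond. The product is a trichloroacetamide whose nitrogen N5 stands on C6. C6 also bears the isobutyl group, one hydrogen and the terminal vinyl group made up of C8 and C2, and it is a stereocentre drawn as one enantiomer. At the saddle point the reacting atoms form a ring of six atoms, chair in shape. As its zero a barrier has the reactant at its lowest located minimum; one level serves throughout, B3LYP-D3(BJ)/def2-SVP, and the energies are electronic; every structure stays as optimised in the gas phase; a solvent model changes the energy alone. For this step the calculation gives a barrier of 29.0 kcal/mol in the gas phase and of 27.5 kcal/mol in a conductor-like polarizable continuum model of toluene, and the shift is -1.5 kcal/mol. In the class as counted, 395 steps, the shift of the barrier has -1.0 kcal/mol as its median and -1.7 kcal/mol to -0.2 kcal/mol as the span of eight in ten; this step, itself counted, lies within that span. When a further step of the class is taken up, the barrier in the gas phase less 1.0 kcal/mol serves as the estimate of the one in the conductor-like model of toluene; that estimate has a margin of 0.8 kcal/mol, the span's greatest distance from the median; no error of a continuum model is in that margin, only the spread of the shift; at 0.8 kcal/mol the margin is over half of the median's 1.0 kcal/mol: the rule says which way the barrier shifts rather than how far. Taking this step as the case, 29.0 kcal/mol less 1.0 kcal/mol is 28.0 kcal/mol; the calculation in the conductor-like model of toluene gives 27.5 kcal/mol; the gap, 0.5 kcal/mol, lies inside the margin; with nothing taken off the gap would be 1.5 kcal/mol.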